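Let me read what is drawn. The first molecule is `[CH:7]#[N+:2][CH2-:4]`. C7 carries one hydrogen and is triple-bonded to N2. N2 bears the positive charge. C4 is a methylene end with the negative charge. The second molecule is `C[C:5]#[C:9]c1ccc(F)cc1`. C5 carries a methyl group. C9 carries the fluorophenyl ring. So each molecule offers two carbon ends, and the two alkyne ends carry different groups.

Two ends meet two ends. That makes two pairings, and I write both down before I think about either. One pairing I call path 2: `[CH:7]#[N+:2][CH2-:4].C[C:5]#[C:9]c1ccc(F)cc1>>C[C:5]1=[C:9](c2ccc(F)cc2)[CH:7]=[N:2][CH2:4]1`. Here C7-C9 forms and C4-C5 forms. The other I call path 1: `[CH:7]#[N+:2][CH2-:4].C[C:5]#[C:9]c1ccc(F)cc1>>C[C:5]1=[C:9](c2ccc(F)cc2)[CH2:4][N:2]=[CH:7]1`. Here C7-C5 forms and C4-C9 forms. Each product holds a five-membered ring: `C[C:5]1=[C:9](c2ccc(F)cc2)[CH:7]=[N:2][CH2:4]1` on path 2 and `C[C:5]1=[C:9](c2ccc(F)cc2)[CH2:4][N:2]=[CH:7]1` on path 1. In each ring, C5 and C9 are joined by a double bond, C7 and N2 by a double bond, and N2 and C4 by a single bond. The two rings differ in one thing. Path 2 puts the aryl carbon C9 beside C7. Path 1 puts it beside C4.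

What would one expect from these structures alone? The forecaster reasoned that the highest occupied orbital of the first molecule would meet the lowest unoccupied orbital of the alkyne. The forecaster reasoned that the alkyne's empty orbital would have its larger lobe on C5. It reasoned that C9 would carry the smaller lobe. It thought that a bent shape would give C7 a large lobe in the occupied orbital. The main bonding contact should then join C7 to C5. The forecaster argued that the small methylene end should sit best beside the aryl carbon C9. The forecaster expected that path 1 would have the lower barrier by a clear gap.

Now the energies. The setting, unless another is named: electronic energy, ωB97M-V/def2-TZVP//B3LYP-D3(BJ)/def2-SVP, the gas phase; a barrier is measured from the separated molecules. On the order of the two paths, the blind forecast that path 1 would have the lower barrier holds: the barrier in electronic energy above the separated molecules at ωB97M-V/def2-TZVP//B3LYP-D3(BJ)/def2-SVP in the gas phase on path 2, 12.2 kcal/mol, is higher than that on path 1, 11.0 kcal/mol. The blind forecast of 2.5 kcal/mol for the gap by which path 1 would lie below the other, both barriers taken in electronic energy above the separated molecules at ωB97M-V/def2-TZVP//B3LYP-D3(BJ)/def2-SVP in the gas phase, came out 1.3 kcal/mol too large, which counts as a hit.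

Next I walk each path to its saddle point. The bond orders are of Wiberg's kind, in the IAO basis, at B3LYP-D3(BJ)/def2-SVP. I take path 1. C7-C5 stands at 22% of its change in bond order at the transition state of path 1, and C4-C9 stands at 19% of its change in bond order. Then path 2. C7-C9 stands at 18% of its change in bond order at the transition state of path 2, and C4-C5 stands at 21% of its change in bond order. Where do these saddle points stand on the way from molecules to ring? The transition state is early in both paths.

Time to commit on the two barriers. Path 1 is favoured over path 2, of the paths computed: the barrier in electronic energy above the separated molecules at ωB97M-V/def2-TZVP//B3LYP-D3(BJ)/def2-SVP in the gas phase of path 2 lies 1.2 kcal/mol above that of path 1.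

What separates the two saddle points? I go one question at a time. I begin with the balance of the two new bonds on path 1. At the transition state of path 1, C7-C5 and C4-C9 are about equally far along. Now I set the two paths side by side. The two paths are about the same in the mean share of their change in bond order that the two forming bonds have made and the synchronicity, all at the transition state. Then the two rings as finished products. The reaction energy in electronic energy between the separate, relaxed molecules of the two sides at ωB97M-V/def2-TZVP//B3LYP-D3(BJ)/def2-SVP in the gas phase on path 1, -92.9 kcal/mol, and that on path 2, -93.0 kcal/mol, are about the same. One check remains, the gap at the level of the geometries. The barrier in electronic energy above the separated molecules at B3LYP-D3(BJ)/def2-SVP in the gas phase on path 1, 8.5 kcal/mol, is lower than that on path 2, 10.0 kcal/mol.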